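`C[CH:2](C)[CH:7]=O.O[NH2:3]`

Four bonds to keep track of. C2-C7 breaks. N3-H3 breaks. C7-N3 forms. C2-H3 forms. I write the whole step out so that I can see it: `C[CH:2](C)[CH:7]=O.O[NH2:3]>>C[CH2:2]C.O=[CH:7][NH:3]O`.

I start with the aldehyde `C[CH:2](C)[CH:7]=O`. C2 carries two methyl groups and the formyl carbon C7. The other molecule is `O[NH2:3]`. Its nitrogen N3 holds a hydroxyl group and the hydrogen H3. What goes where? C7 leaves C2 and takes N3. H3 leaves N3 and takes C2. That is a swap of partners. One side gives `CCC`, the other gives `O=CNO`.

Now the shape of the saddle point. The reacting atoms are C2, C7, N3 and H3. They form a ring of four atoms at the transition state. I commit to that ring and move on.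

Next I need energies, and I fix the convention once: barriers are counted from the separated molecules; unless something else is named they are given in electronic energy, in the gas phase, at B3LYP-D3(BJ)/def2-SVP. All geometries, saddle point and minima alike, come from that level. Every other level is a single point on them.

How high is the barrier at the geometry's own level? The calculation finds a barrier of 55.6 kcal/mol in electronic energy above the separated molecules at B3LYP-D3(BJ)/def2-SVP in the gas phase. And where does the product side lie? The same level has a reaction energy of -14.7 kcal/mol in electronic energy between the separate, relaxed molecules of the two sides at B3LYP-D3(BJ)/def2-SVP in the gas phase.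

What does each other level make of this saddle point? I take them by name. I begin with the level that keeps the basis set and leaves the dispersion term out. There I get a barrier of 60.4 kcal/mol in electronic energy above the separated molecules at B3LYP/def2-SVP//B3LYP-D3(BJ)/def2-SVP in the gas phase. As a shift, in electronic energy in the gas phase, the change from B3LYP-D3(BJ)/def2-SVP to B3LYP/def2-SVP//B3LYP-D3(BJ)/def2-SVP raises the barrier, counted from the separated molecules, by 4.8 kcal/mol. Its two sides are linked by a reaction energy of -15.9 kcal/mol in electronic energy between the separate, relaxed molecules of the two sides at B3LYP/def2-SVP//B3LYP-D3(BJ)/def2-SVP in the gas phase.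

Then the next name. The single points yield a barrier of 62.3 kcal/mol in electronic energy above the separated molecules at M06-2X/def2-TZVP//B3LYP-D3(BJ)/def2-SVP in the gas phase. Set against the geometry's own level, in electronic energy in the gas phase, the change from B3LYP-D3(BJ)/def2-SVP to M06-2X/def2-TZVP//B3LYP-D3(BJ)/def2-SVP raises the barrier, counted from the separated molecules, by 6.7 kcal/mol. For the two sides I note a reaction energy of -11.4 kcal/mol in electronic energy between the separate, relaxed molecules of the two sides at M06-2X/def2-TZVP//B3LYP-D3(BJ)/def2-SVP in the gas phase.

One level is left. It comes out with a barrier of 63.7 kcal/mol in electronic energy above the separated molecules at ωB97M-V/def2-TZVP//B3LYP-D3(BJ)/def2-SVP in the gas phase. For the products it has a reaction energy of -10.6 kcal/mol in electronic energy between the separate, relaxed molecules of the two sides at ωB97M-V/def2-TZVP//B3LYP-D3(BJ)/def2-SVP in the gas phase. And the shift to write beside it: in electronic energy in the gas phase, the change from B3LYP-D3(BJ)/def2-SVP to ωB97M-V/def2-TZVP//B3LYP-D3(BJ)/def2-SVP raises the barrier, counted from the separated molecules, by 8.1 kcal/mol.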